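The forecaster's first thought on seeing the structures was that this should be a four-centred fragmentation. Let us put the reaction on the board, `[H]/N=[C:1](\C)[C@H:6](C)[CH2:7][NH2:4]>>C[CH:6]=[CH2:7].[H]/N=[C:1](\C)[NH2:4]`, and read it for ourselves. In the reactant `[H]/N=[C:1](\C)[C@H:6](C)[CH2:7][NH2:4]` the imine carbon C1 is bonded to C6, C6 carries a methyl group and is bonded to the methylene carbon C7, and C7 carries the amino nitrogen N4. On the product side we have two molecules, `C[CH:6]=[CH2:7]` and `[H]/N=[C:1](\C)[NH2:4]`. Between these pictures C1-N4 forms, C6-C1 breaks, C7-N4 breaks, and C6-C7 rises to a double bond. The four reacting atoms make up a ring of four at the transition state.

Now the forecaster's reasoning. The forecaster reasoned that the nitrogen lone pair would have to approach the imine carbon at an awkward angle while two sigma bonds are stretched at once. It reasoned that the imine carbon should be a reasonable electrophile, and that the delocalised system on the product side should pull the energy down somewhat. The forecaster thought the methyl group on the neighbouring carbon would help the developing double bond. Two bonds break for one that forms, so the forecaster concluded that the cost of the tight ring would decide the barrier. On the geometry, the forecaster expected the new carbon-nitrogen bond to be advanced at the saddle point, because it thought the nucleophilic attack on the imine carbon would come early. It expected the breaking carbon-carbon bond to be clearly stretched. The forecaster judged that bond making and bond breaking would be comparably progressed and that the overall energy change would be small, so it expected a central transition state.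

We turn to the calculation, geometry before energy. For the four-membered ring the calculation gives lengths of 1.52 Å for C1-N4 and 2.12 Å for C6-C1 and 1.78 Å for C7-N4 at the transition state. A word on terms before we ask how much bonding is left: by bond order is meant the Wiberg bond order in the IAO basis, by charge the IAO charge, at B3LYP-D3(BJ)/def2-SVP on the data set's geometries. For the new bond the calculation gives a bond order of 0.87 for C1-N4 at the transition state, and for the carbon-carbon bond that gains double-bond character it gives a bond order of 1.24 for C6-C7. On the two breaking bonds: the bond order of C6-C1 at the transition state, 0.36, is smaller than that of C7-N4, 0.60. On how far each has come: C1-N4 has made 75% of its change in bond order at the transition state, and C7-N4 has made 41% of its change in bond order. The third bond of the set: C6-C1 has made 63% of its change in bond order. On the two bonds to nitrogen: C1-N4 is further along than C7-N4 at the transition state. Bond making thus runs ahead of bond breaking, where the forecaster had expected the two to be comparably progressed. Over the set, the three forming and breaking bonds have made 60% of their change in bond order on average at the transition state. The charges the calculation gives around the ring are 0.26 e on C1, -0.31 e on C6 and -0.34 e on N4.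

Now we need energies, and a convention for them: barriers are counted from the reactant as the data set optimised it on its own; unless something else is named they are given in electronic energy, in the gas phase, at B3LYP-D3/TZVP. The saddle point and the energies, at B3LYP-D3/TZVP, come from the RGD1 data set, which assigned the saddle point to this reaction with a trained classifier and reports no path followed from it at a DFT level; ours, on the data set's geometries, are the bond orders and charges, at B3LYP-D3(BJ)/def2-SVP. For the forward direction the calculation gives a barrier of 68.6 kcal/mol in electronic energy at B3LYP-D3/TZVP in the gas phase (above the reactant as the data set optimised it on its own). Between the two sides it gives an 8.4 kcal/mol reaction energy in electronic energy at B3LYP-D3/TZVP in the gas phase (between the molecules of the two sides, each as the data set optimised it on its own). For the way back it gives a reverse barrier of 60.1 kcal/mol in electronic energy at B3LYP-D3/TZVP in the gas phase (above the separate products, each as the data set optimised it on its own).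

That leaves the verdicts, item by item. On the barrier: the blind forecast of 55.0 kcal/mol for the barrier in electronic energy at B3LYP-D3/TZVP in the gas phase (above the reactant as the data set optimised it on its own) was 13.6 kcal/mol too low. On the forming bond: the blind forecast of 1.90 Å for C1-N4 at the transition state was 0.38 Å too long. On the breaking carbon-carbon bond: the forecast of 2.10 Å for C6-C1 was 0.02 Å too short, which counts as a hit. On the look of the saddle point: the blind forecast that the transition state would be central holds: the saddle point is central.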